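The frontier orbital energies of the two reactants open this case, the step `C1C[N+:8]([O-:4])=[CH:3]C1.C1C[C:7](=[O:1])C1>>C1C[N:8]2[O:4][C:7]3(CCC3)[O:1][C@@H:3]2C1`. As drawn, from left to right, this step is a 1,3-dipolar cycloaddition of a nitrone to a carbonyl group. Of the two molecules, partner A is `[O-:4][N+:8]1=[CH:3]CCC1`, which bears C3, O4 and N8, and partner B is `[O:1]=[C:7]1CCC1`, which bears O1 and C7. Partner A has the HOMO of partner A at -5.8 eV at B3LYP-D3(BJ)/def2-SVP and the LUMO of partner A at -0.4 eV at B3LYP-D3(BJ)/def2-SVP. Partner B has the HOMO of partner B at -6.8 eV at B3LYP-D3(BJ)/def2-SVP and the LUMO of partner B at -0.8 eV at B3LYP-D3(BJ)/def2-SVP. Which of the two possible orbital pairings lies closer? Here the gap from the HOMO of partner B to the LUMO of partner A at B3LYP-D3(BJ)/def2-SVP, 6.4 eV, is larger than the gap from the HOMO of partner A to the LUMO of partner B at B3LYP-D3(BJ)/def2-SVP, 5.0 eV.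

What do the structures demand? Partner A is a five-membered ring. In it, C3 and N8 are joined by a double bond, O4 sits on N8, and C3 carries one hydrogen and a methylene group. Partner B is a four-membered ring, and its carbonyl carbon C7, bearing O1, has a methylene group on each side. Two bonds form, C3-O1 and O4-C7, and a new ring closes through C3, O1, C7, O4 and N8. C3-N8 drops to a single bond, and O1-C7 drops to a single bond. Do these changes take place in one stage? How far has each new bond come at the saddle point, where does that point lie between reactants and product, and which partner gives up electrons on the way?

Along the path the bonds change in one stage. The optimised saddle point, with a single imaginary frequency of 431i cm-1, has C3-O1 at 1.97 Å and O4-C7 at 1.80 Å at the transition state. The product has C3-O1 measuring 1.43 Å at the product end of the path and O4-C7 measuring 1.43 Å. For the electronic picture, the charges are IAO charges and the bond orders are of Wiberg's kind, in the IAO basis, at B3LYP-D3(BJ)/def2-SVP. In these terms, the bond order of C3-O1 at the transition state, 0.36, is smaller than that of O4-C7, 0.52. C3-O1 has made 39% of its change in bond order at the transition state, and O4-C7 has made 55% of its change in bond order. The two forming bonds have made 47% of their change in bond order on average, and this is a central transition state. The three bonds present in the partners from the start show a bond order of 1.39 for C3-N8 at the transition state, a bond order of 1.39 for O1-C7 and a bond order of 1.10 for O4-N8. As for the electrons, partner A has given up 0.18 e of charge at the transition state, and partner B has taken up 0.18 e of charge at the transition state.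

How high is the climb to this point? What follows is electronic energy at ωB97M-V/def2-TZVP on geometries from B3LYP-D3(BJ)/def2-SVP in the gas phase wherever nothing else is named, with each barrier counted from the separated molecules. The calculation gives a 5.8 kcal/mol barrier in electronic energy above the separated molecules at ωB97M-V/def2-TZVP//B3LYP-D3(BJ)/def2-SVP in the gas phase. Where does the step end? Its balance is a reaction energy of -21.1 kcal/mol in electronic energy between the separate, relaxed molecules of the two sides at ωB97M-V/def2-TZVP//B3LYP-D3(BJ)/def2-SVP in the gas phase.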